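In `O=[C:1]=[CH2:9].BrC=[C:5]=[O:2]>>O=[C:1]1[CH2:9]/[C:5](=C/Br)[O:2]1`, C9-C5 and C1-O2 are the new bonds, C9-C1 drops to a single bond and C5-O2 drops to a single bond. Both reactants are ketenes, each with a carbon that carries two double bonds and no hydrogen. In `[CH2:9]=[C:1]=O` that carbon is C1, double-bonded to its oxygen and to the methylene end C9. In `[O:2]=[C:5]=CBr` it is C5, double-bonded to O2 and to a carbon that bears bromine and one hydrogen. Each partner gives two atoms to the ring of the product: C1 and C9 from the one, C5 and O2 from the other. Reading round `O=[C:1]1[CH2:9]/[C:5](=C/Br)[O:2]1`, the atoms run C1, C9, C5, O2 and back to C1, a ring of four atoms.

Atom by atom, the changes can be read off the drawing. C9 has a double bond to C1 and two hydrogens in the reactant; in the product it keeps both hydrogens and has single bonds to C1 and C5. C1 keeps the double bond to its own oxygen and has single bonds to C9 and O2, which makes it the carbonyl carbon of a lactone. C5 keeps its double bond to the bromine-bearing carbon, which now stands outside the ring, and has single bonds to C9 and O2. O2 is a carbonyl oxygen in the reactant and the ring oxygen in the product, joined by single bonds to C5 and C1. The bonds of the bromine-bearing carbon are drawn alike on both sides. No hydrogen moves, no atom leaves, and neither side carries a formal charge. How high is the barrier to this product?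

Energies are electronic, at B3LYP-D3(BJ)/def2-SVP; the barrier is counted from the complex of the two partners; each number in a solvent rests on single points at the gas-phase geometries and is set against the gas phase; 0.5 kcal/mol or less counts as about the same. The calculation gives this step a barrier of 18.3 kcal/mol in the gas phase. For acetonitrile, the conductor-like model lowers the barrier by 10.2 kcal/mol; SMD lowers it by 10.7 kcal/mol. For toluene, the conductor-like model lowers the barrier by 5.2 kcal/mol; SMD lowers it by 5.0 kcal/mol. Acetonitrile leaves the barrier 5.0 kcal/mol below where toluene leaves it, both in the conductor-like model. Charges are IAO charges. The labelled atoms are C1, the carbonyl carbon, and C9, the methylene end, of the unsubstituted ketene, with C5, the carbonyl carbon, and O2, its oxygen, of the bromoketene; C9-C5 and C1-O2 form at them, while C9-C1 and C5-O2 each drop to a single bond. At the transition state the labelled atoms bear about as much charge, signs aside, as at the reactant end of the path. Take 100 steps computed alike whose labelled atoms bear about as much charge, signs aside, at the transition state: acetonitrile in the conductor-like model lowers the barrier in 51 of them, leaves it about the same in 33 and raises it in 16; this step is among the 51 with the lower barrier; in SMD acetonitrile lowers this step's barrier.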